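The question: how high is the barrier of `C1CCC([C:6]([CH:3]=[C:9]=[O:4])=[O:5])C1.[CH2:1]=[O:10]>>C1CCC([C:6]2=[CH:3][C:9](=[O:4])[O:10][CH2:1][O:5]2)C1`, and what does its transition state look like?

The forecaster saw the two structures and the bonds that change, and it saw no number of the calculation: no energy, no length, no bond order. As drawn, from left to right, this step is a [4+2] cycloaddition of an alpha-oxoketene with a carbonyl compound to a 1,3-dioxin-4-one. Partner A is `[O:4]=[C:9]=[CH:3][C:6](=[O:5])C1CCCC1`, which bears C3, O4, O5, C6 and C9, and partner B is `[CH2:1]=[O:10]`, which bears C1 and O10.

In partner A, C6 bears the cyclopentyl ring and the carbonyl oxygen O5 and is joined through C3 to the ketene carbon C9, which carries O4. C3 bears one hydrogen. Partner B is a carbon-oxygen double bond, C1 to O10, with two hydrogens on C1. Two bonds form: O5-C1 and C9-O10. C6-C3 rises to a double bond. O5-C6, C3-C9 and C1-O10 each drop to a single bond. The product holds a six-membered ring, and the cyclopentyl ring stays as drawn.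

The forecaster reasoned that C9 would be strongly electrophilic and open to attack by a lone pair of O10. It thought that this attack would come in the plane of the ketene and cost little conjugation. The forecaster expected O5 to act as a nucleophile and capture C1. It reasoned that lone pairs at both ends would make for an easy closure. The forecaster pictured a nearly planar arrangement of the reacting atoms. It guessed a figure for the barrier above the complex from this picture. The forecaster expected an early transition state, closer to the reactants than to the product. It reasoned that the electrophilic C9 would pull O10 in hard. It expected C9-O10 to be the shorter of the two new bonds at the saddle point, and it expected O5-C1 to lag.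

Now to the calculation, taking the energies, then the lengths, then the look of the saddle point. Barriers are counted from the complex of the two partners; unless something else is named they are given in electronic energy, in the gas phase, at ωB97M-V/def2-TZVP//B3LYP-D3(BJ)/def2-SVP. The climb comes to the same question at each method: the barrier in electronic energy above the complex of the two partners in the gas phase, always with the saddle point and the minima on both sides as optimised at B3LYP-D3(BJ)/def2-SVP, comes to 5.0 kcal/mol at B3LYP-D3(BJ)/def2-SVP, 8.4 kcal/mol at M06-2X/6-31G(d), 9.3 kcal/mol at M06-2X/def2-TZVP, 4.4 kcal/mol at PBE0-D3(BJ)/def2-SVP and 8.1 kcal/mol at ωB97M-V/def2-TZVP. The blind forecast of 9.0 kcal/mol for the barrier in electronic energy above the complex of the two partners at ωB97M-V/def2-TZVP//B3LYP-D3(BJ)/def2-SVP in the gas phase was 0.9 kcal/mol too high, which counts as a hit. The step as a whole comes with a reaction energy in electronic energy between the minima at the two ends of the path at ωB97M-V/def2-TZVP//B3LYP-D3(BJ)/def2-SVP in the gas phase that comes to -30.3 kcal/mol.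

A further question is what the saddle point costs each partner. On this, the electronic distortion energy of partner A at B3LYP-D3(BJ)/def2-SVP in the gas phase, 11.0 kcal/mol, is larger than that of partner B, 1.1 kcal/mol. Their contact brings an electronic interaction energy of -13.2 kcal/mol between the two distorted partners at the transition state at B3LYP-D3(BJ)/def2-SVP in the gas phase. The orbitals of the separate partners give a gap of 5.6 eV from the HOMO of partner A to the LUMO of partner B at B3LYP-D3(BJ)/def2-SVP and a gap of 5.8 eV from the HOMO of partner B to the LUMO of partner A at B3LYP-D3(BJ)/def2-SVP.

Next come the new bonds themselves. The optimised saddle point has O5-C1 at 2.18 Å at the transition state. The forecast of 2.35 Å for O5-C1 was 0.17 Å too long. The second new bond stands at C9-O10 at 2.19 Å. The forecast of 1.85 Å for C9-O10 was 0.34 Å too short. Side by side, O5-C1 at the transition state, 2.18 Å, and C9-O10, 2.19 Å, are about the same. In the closed ring the calculation has O5-C1 at 1.42 Å at the product end of the path and C9-O10 at 1.38 Å.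

That leaves the look of the saddle point. Bond orders are Wiberg bond orders in the IAO basis and charges are IAO charges, at B3LYP-D3(BJ)/def2-SVP. The two new bonds show O5-C1 with a bond order of 0.17 at the transition state and C9-O10 with a bond order of 0.15. The framework of partner A carries C6-C3 with a bond order of 1.15, O5-C6 with a bond order of 1.67 and C3-C9 with a bond order of 1.51. Beside these stand O4-C9 with a bond order of 2.07 and C1-O10 with a bond order of 1.77. O5-C1 has made 16% of its change in bond order, and C9-O10 has made 15% of its change in bond order. On average the two forming bonds stand at 16% of their change in bond order. The two closing bonds give a synchronicity of 0.97 at the transition state, and O5-C1 and C9-O10 are about equally far along at the transition state. The blind forecast that the transition state would be early holds: the saddle point is early.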